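We have the step on the board: `CO[C:3](=O)[CH-:2]S(C)(=O)=O.C=C[C:4](=[O:1])[O:8]C>>C=C[C@:4]([C@H:2](S(C)(=O)=O)[C:3](=O)OC)([O-:1])[O:8]C`. The forecaster thought that the carbanion carbon C2 would attack the carbonyl carbon C4 and that O1 would take up the negative charge. As drawn, from left to right, this step is a 1,2-addition of a nucleophile to the carbonyl group of an unsaturated carbonyl compound. Partner A is `CO[C:3](=O)[CH-:2]S(C)(=O)=O`, which bears C2 and C3, and partner B is `C=C[C:4](=[O:1])[O:8]C`, which bears O1, C4 and O8.

Let us read the drawing slowly. C2 carries the formal negative charge, one hydrogen, the sulfonyl group and the ester carbon C3. C4 carries the carbonyl oxygen O1, the methoxy oxygen O8 and the vinyl group. On the right of the arrow, C2 and C4 are joined, C4 has four neighbours and O1 bears the negative charge. C2-C4 forms as drawn, and C4-O1 drops to a single bond.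

The forecaster expected a sluggish step from both partners. It reasoned that C2 would have to give up a good deal of its delocalisation into the ester group on C3 as it pyramidalised. It argued that O8 would feed electron density into C4 and make that carbonyl a poor acceptor. The forecaster thought that the vinyl group would add conjugation to be disrupted. The forecaster reasoned that the tetrahedral alkoxide would have lost all of that delocalisation, and it expected that species to lie above the complex. The transition state should resemble it and sit on the late side. The forecaster inferred from that lateness that C2-C4 would already have closed in somewhat at the saddle point. The forecaster judged that these costs would fix the height of the barrier.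

Now we turn to the calculation, and we take its path as a whole. The path runs in one stage. Before any energy goes on the board, unless the sentence names something else, read every energy as electronic energy at ωB97M-V/def2-TZVP on geometries from B3LYP-D3(BJ)/ma-def2-SVP (with p functions on hydrogen) in a conductor-like polarizable continuum model of dimethyl sulfoxide and every barrier as measured from the complex of the two partners; the geometries were optimised in that medium too.

We start with the orbitals that the two partners bring to the encounter. On the anion we write the HOMO of partner A at -5.5 eV at B3LYP-D3(BJ)/ma-def2-SVP (with p functions on hydrogen) and the LUMO of partner A at 0.2 eV at B3LYP-D3(BJ)/ma-def2-SVP (with p functions on hydrogen). On the neutral ester we write the HOMO of partner B at -8.1 eV at B3LYP-D3(BJ)/ma-def2-SVP (with p functions on hydrogen) and the LUMO of partner B at -1.8 eV at B3LYP-D3(BJ)/ma-def2-SVP (with p functions on hydrogen). The gap from the HOMO of partner B to the LUMO of partner A at B3LYP-D3(BJ)/ma-def2-SVP (with p functions on hydrogen), 8.3 eV, is larger than the gap from the HOMO of partner A to the LUMO of partner B at B3LYP-D3(BJ)/ma-def2-SVP (with p functions on hydrogen), 3.7 eV.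

How much charge has crossed at the saddle point? We need a definition here: bond orders are Wiberg bond orders in the IAO basis and charges are IAO charges, at B3LYP-D3(BJ)/ma-def2-SVP (with p functions on hydrogen). Partner A has given up 0.56 e of charge at the transition state, and partner B has taken up 0.56 e of charge at the transition state. At the attacking carbon we see C2 with a charge of -0.70 e at the reactant end of the path and then C2 with a charge of -0.49 e at the transition state. At the carbonyl carbon we see C4 with a charge of 0.52 e at the reactant end of the path and then C4 with a charge of 0.46 e at the transition state.

Now the new bond itself. The optimised structure at the saddle point has C2-C4 measuring 1.89 Å. The forecast of 2.05 Å for C2-C4 proved 0.16 Å too long. At the other end of the path we find C2-C4 measuring 1.66 Å at the product end of the path.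

How far have the bonds come at the saddle point? Around the reacting centre the calculation has a bond order of 0.57 for C2-C4 at the transition state, a bond order of 1.40 for C4-O1 and a bond order of 0.89 for C4-O8. Beside the attacking carbon stands a bond order of 1.05 for C3-C2. C2-C4 stands at 72% of its change in bond order. The blind forecast that the transition state would be late holds: the saddle point is late.

That leaves the energies of the step. For the two ends of the path we write down a reaction energy that comes to 14.4 kcal/mol between the minima at the two ends of the path, in electronic energy at ωB97M-V/def2-TZVP//B3LYP-D3(BJ)/ma-def2-SVP (with p functions on hydrogen) in a conductor-like polarizable continuum model of dimethyl sulfoxide. Then we split the climb at the saddle point into the price of distorting each partner and what the distorted partners gain from each other. The 10.0 kcal/mol of electronic energy to distort partner A, the 28.3 kcal/mol of electronic energy to distort partner B and the electronic interaction energy of -24.1 kcal/mol between them add up to the barrier of 14.2 kcal/mol in electronic energy above the separated molecules at B3LYP-D3(BJ)/ma-def2-SVP (with p functions on hydrogen) in a conductor-like polarizable continuum model of dimethyl sulfoxide. Last on the board goes the height of the saddle point over the complex, and the calculation gives a 16.7 kcal/mol barrier above the complex of the two partners, in electronic energy at ωB97M-V/def2-TZVP//B3LYP-D3(BJ)/ma-def2-SVP (with p functions on hydrogen) in a conductor-like polarizable continuum model of dimethyl sulfoxide. The blind forecast of 16.0 kcal/mol for the barrier in electronic energy above the complex of the two partners at ωB97M-V/def2-TZVP//B3LYP-D3(BJ)/ma-def2-SVP (with p functions on hydrogen) in a conductor-like polarizable continuum model of dimethyl sulfoxide proved 0.7 kcal/mol too low, which counts as a hit.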